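In the reactant `Clc1cccc(C[S:5][O:9][CH2:8][C:7]#[CH:1])c1`, sulfur S5 carries a benzyl group whose ring bears a chlorine meta to the benzylic carbon, and S5 is single-bonded to O9. O9 is bonded to the methylene carbon C8, which stands next to the alkyne carbon C7. The chain ends at C1, a terminal alkyne carbon with one hydrogen. The step as drawn is `Clc1cccc(C[S:5][O:9][CH2:8][C:7]#[CH:1])c1>>Clc1cccc(C[S@:5]([CH:1]=[C:7]=[CH2:8])=[O:9])c1`.

The step drawn here, read from left to right, is a [2,3]-sigmatropic rearrangement of a propargylic sulfenate to an allenyl sulfoxide.

Reading the two sides against each other, C1-S5 forms and C8-O9 breaks, while O9-S5 and C7-C8 each rise to a double bond. C1-C7 is drawn triple on the left and double on the right. At the transition state the reacting atoms form a ring of five atoms. How high does this saddle point stand? What becomes of that figure as the bare electronic energy gives way to zero-point energy, enthalpy and free energy? From which point is the count made, and where does the step end?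

Energies are given in electronic energy at ωB97M-V/def2-TZVP//B3LYP-D3(BJ)/def2-SVP in the gas phase, unless something else is named, and a barrier is counted from the reactant at its lowest located minimum. In the calculation the step has a 23.9 kcal/mol barrier in electronic energy above the reactant at its lowest located minimum at ωB97M-V/def2-TZVP//B3LYP-D3(BJ)/def2-SVP in the gas phase.

The next kind of energy brings in the zero-point term, and the step then shows a 22.5 kcal/mol barrier in electronic energy with zero-point energy above the reactant at its lowest located minimum at ωB97M-V/def2-TZVP//B3LYP-D3(BJ)/def2-SVP in the gas phase. Going from electronic energy to electronic energy with zero-point energy at B3LYP-D3(BJ)/def2-SVP in the gas phase lowers the barrier, counted from the reactant at its lowest located minimum, by 1.4 kcal/mol. For the enthalpy, the saddle point stands at a 22.2 kcal/mol barrier in enthalpy above the reactant at its lowest located minimum at ωB97M-V/def2-TZVP//B3LYP-D3(BJ)/def2-SVP in the gas phase. Going from electronic energy to enthalpy at B3LYP-D3(BJ)/def2-SVP in the gas phase lowers the barrier, counted from the reactant at its lowest located minimum, by 1.7 kcal/mol. The free energy comes next, and here the computed step has a 23.2 kcal/mol barrier in free energy (harmonic, 1 atm) above the reactant at its lowest located minimum at ωB97M-V/def2-TZVP//B3LYP-D3(BJ)/def2-SVP in the gas phase. Going from electronic energy to free energy (harmonic, 1 atm) at B3LYP-D3(BJ)/def2-SVP in the gas phase moves the barrier, counted from the reactant at its lowest located minimum, by 0.7 kcal/mol, which counts as about the same. A separate treatment of the soft vibrations leads to a 22.9 kcal/mol barrier in free energy (low modes after Grimme, 1 atm) above the reactant at its lowest located minimum at ωB97M-V/def2-TZVP//B3LYP-D3(BJ)/def2-SVP in the gas phase.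

The standard state is the reference condition of pressure or concentration at which each species of a free energy is taken, and for a dissolved species it is a fixed molar concentration in place of a fixed gas pressure. On that reference the step has a 23.2 kcal/mol barrier in free energy (harmonic, 1 M) above the reactant at its lowest located minimum at ωB97M-V/def2-TZVP//B3LYP-D3(BJ)/def2-SVP in the gas phase. With the soft vibrations treated as above, the same reference gives a 22.9 kcal/mol barrier in free energy (low modes after Grimme, 1 M) above the reactant at its lowest located minimum at ωB97M-V/def2-TZVP//B3LYP-D3(BJ)/def2-SVP in the gas phase.

The reactant is one molecule, so no separated partners enter the count. The path itself begins at a minimum of the reactant, and this minimum is a starting point of its own. Counted from there, the calculation places the saddle point at a 23.1 kcal/mol barrier in electronic energy above the minimum at the reactant end of the path at ωB97M-V/def2-TZVP//B3LYP-D3(BJ)/def2-SVP in the gas phase.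

The step has a 1.4 kcal/mol reaction energy in electronic energy between the minima at the two ends of the path at B3LYP-D3(BJ)/def2-SVP in the gas phase. The step also has a -5.4 kcal/mol reaction energy in electronic energy between the minima at the two ends of the path at ωB97M-V/def2-TZVP//B3LYP-D3(BJ)/def2-SVP in the gas phase.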